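First the fluoro member, `O=[C:4]=[CH:7]F.COCC[CH:5]=[O:3]>>COCC[C@@H:5]1[C@@H:7](F)[C:4](=O)[O:3]1`, then the chloro member, `O=[C:4]=[CH:7]Cl.COCC[CH:5]=[O:3]>>COCC[C@@H:5]1[C@@H:7](Cl)[C:4](=O)[O:3]1`.

The two reactions shown share their class: either one, taken from left to right as drawn, is a [2+2] cycloaddition of a ketene with a carbonyl compound to a beta-lactone.

Fluorine in one, chlorine in the other: that is the whole change between the two drawings, and it is the group on C7. On the left-hand side the fluoro member has fluoroketene and the chloro member has chloroketene. In each, C7 carries the halogen and a hydrogen and is double-bonded to C4, and C4 is double-bonded to its own oxygen. The partner on the left is the same aldehyde in both, with O3 double-bonded to C5 and a methoxyethyl chain on C5.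

The right-hand side of each is one molecule, a beta-lactone with a four-membered ring. Its ring atoms, in order, are O3, C4, C7 and C5. Two bonds form, the same in both reactions: C7-C5 and C4-O3 are new. C7-C4 drops to a single bond, and C5-O3 drops to a single bond. The halogen sits directly on C7, one of the atoms whose bonds change, on both sides of the arrow: at the left on the ketene carbon, at the right on a ring carbon with C4 and C5 as its ring neighbours. On the right, C5 and C7 are drawn with a defined configuration.

Reactants and products keep the structures optimised at B3LYP-D3(BJ)/def2-SVP, at whichever level their energy is computed; right-hand side less left-hand side, taken between the separate, relaxed molecules of the two sides: that is either member's reaction energy; what is compared throughout is the electronic reaction energy in the gas phase; two reaction energies within 1.0 kcal/mol of each other are too close to call; otherwise the more negative one is named as the lower.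

The reaction energies at M06-2X/def2-TZVP are -45.9 kcal/mol (the fluoro member) and -38.4 kcal/mol (the chloro member); the difference comes to 7.5 kcal/mol, and the lower value belongs to the fluoro member.

At ωB97M-V/def2-TZVP the fluoro member shows a reaction energy of -47.1 kcal/mol, the chloro member one of -40.0 kcal/mol; the fluoro member's reaction energy is the lower of the two, by 7.1 kcal/mol.

On paper, the chloro member's reaction forwards and the fluoro member's backwards add up to an exchange, whose energy is the chloro member's reaction energy less the fluoro member's.

From M06-2X/def2-TZVP to ωB97M-V/def2-TZVP, -1.2 kcal/mol is the shift of the fluoro member's reaction energy and -1.6 kcal/mol that of the chloro member's; the difference reads +7.5 kcal/mol at M06-2X/def2-TZVP and +7.1 kcal/mol at ωB97M-V/def2-TZVP and so changes by 0.4 kcal/mol.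

Within the class (461 counted pairs from 357 reactions), a pair's difference changes by a median of 0.3 kcal/mol, against 1.6 kcal/mol for a reaction energy alone, both as sizes; in eight pairs out of ten the change is 0.5 kcal/mol or less; a lower member can be named at M06-2X/def2-TZVP in 388 pairs: at ωB97M-V/def2-TZVP the same member is lower in 384, the other in none, and the call is too close in 4; this pair is part of that count.

If the pair is a new one of this class, the difference at M06-2X/def2-TZVP serves as the estimate at ωB97M-V/def2-TZVP, to within 0.5 kcal/mol eight times out of ten; in 384 of the 388 ranked pairs the lower member stays the same; single reaction energies are shifted at least twice as much, 1.6 kcal/mol against 0.3 kcal/mol in the median; the counts compare one setting with the other and give no verdict on either level.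

Carried over unchanged, this pair's difference would be off by 0.4 kcal/mol, within the 0.5 kcal/mol allowed; the fluoro member stays the lower member, at M06-2X/def2-TZVP and at ωB97M-V/def2-TZVP.

How often such an estimate holds was counted on some computed cases of the class; for further cases it may hold less often.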